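This case begins with two small molecules and the groups that flank their reacting atoms. The dipole `C[N-:3][N+:2]#[C:6]C(F)(F)F` is a chain of three reacting atoms, N3, N2 and C6. N3 bears a methyl group and a formal negative charge, N2 bears a formal positive charge and no substituent, and C6 is triply bonded to N2 and bears a trifluoromethyl group. Its partner, `[CH2:5]=[CH:1]C`, has a double bond between C1 and C5. C1 carries a methyl group, whereas C5 is a bare methylene end. Each end of the dipole can meet each end of the alkene, and two orientations result.

In the substituted carbon at nitrogen path, `C[N-:3][N+:2]#[C:6]C(F)(F)F.C[CH:1]=[CH2:5]>>C[N:3]1[N:2]=[C:6](C(F)(F)F)[CH2:5][C@@H:1]1C`, C6-C5 and N3-C1 form. The methyl-bearing alkene carbon is then bonded to N3 in the product, `C[C@H]1CC(C(F)(F)F)=NN1C`. In the substituted carbon at carbon path, `C[N-:3][N+:2]#[C:6]C(F)(F)F.C[CH:1]=[CH2:5]>>C[N:3]1[N:2]=[C:6](C(F)(F)F)[C@@H:1](C)[CH2:5]1`, C6-C1 and N3-C5 form, and the product is `C[C@H:1]1[CH2:5][N:3](C)[N:2]=[C:6]1C(F)(F)F`, with the methyl-bearing carbon bonded to C6. Both products contain a ring of five atoms, and in both C1-C5 drops to a single bond and N2-C6 drops to a double bond. The drawn structures settle which atoms are joined in each path, and they leave open how the two orientations compare in energy.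

The forecaster reasoned that C6 would carry the larger frontier-orbital coefficient of the dipole. It reasoned that the methyl group of the alkene would push density onto C5. The forecaster thought that the best orbital match would therefore pair C6 with C5 and N3 with C1. The forecaster thought that the trifluoromethyl group would also concentrate the empty orbital of the dipole on C6. It reasoned that bringing C1 with its methyl group toward C6 would cost more in repulsion than bringing C5 there. The forecaster expected that the path forming C6-C5 and N3-C1 would have the lower barrier. The forecaster judged that the weak polarization of the alkene and the small methyl group would limit the discrimination between the paths.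

Barriers are counted from the separated molecules; unless something else is named they are given in electronic energy, in the gas phase, at ωB97M-V/def2-TZVP//B3LYP-D3(BJ)/def2-SVP. The blind forecast that the substituted carbon at nitrogen path would have the lower barrier holds: the barrier in electronic energy above the separated molecules at ωB97M-V/def2-TZVP//B3LYP-D3(BJ)/def2-SVP in the gas phase on the substituted carbon at nitrogen path, 6.5 kcal/mol, is lower than that on the substituted carbon at carbon path, 7.8 kcal/mol. Next, the size of the separation: the blind forecast of 2.0 kcal/mol for the gap by which the substituted carbon at nitrogen path would lie below the other, both barriers taken in electronic energy above the separated molecules at ωB97M-V/def2-TZVP//B3LYP-D3(BJ)/def2-SVP in the gas phase, came out 0.7 kcal/mol too large, which counts as a hit.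

The two transition states can now be taken in turn, each with its reacting atoms in a ring of five atoms. The substituted carbon at nitrogen path shows C6-C5 at 2.27 Å and N3-C1 at 2.60 Å at the transition state of the substituted carbon at nitrogen path. For the progress of these bonds, the bond orders are of Wiberg's kind, in the IAO basis, at B3LYP-D3(BJ)/def2-SVP. C6-C5 has covered 25% of the way to its product bond order at the transition state of the substituted carbon at nitrogen path, and N3-C1 has covered 16% of the way to its product bond order.

The rival saddle point has C6-C1 at 2.36 Å and N3-C5 at 2.44 Å at the transition state of the substituted carbon at carbon path. C6-C1 has covered 24% of the way to its product bond order, and N3-C5 has covered 21% of the way to its product bond order. C6-C1 and N3-C5 are about equally far along at the transition state of the substituted carbon at carbon path. Across the pair, the transition state is early in both paths.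

Set side by side, the barrier in electronic energy above the separated molecules at ωB97M-V/def2-TZVP//B3LYP-D3(BJ)/def2-SVP in the gas phase of the substituted carbon at nitrogen path lies 1.3 kcal/mol below that of the substituted carbon at carbon path. The substituted carbon at nitrogen path is favoured over the substituted carbon at carbon path, of the paths computed.

The products remain to be compared, two rings that differ in the position of one methyl group. The reaction energy in electronic energy between the separate, relaxed molecules of the two sides at ωB97M-V/def2-TZVP//B3LYP-D3(BJ)/def2-SVP in the gas phase on the substituted carbon at nitrogen path, -75.7 kcal/mol, is lower than that on the substituted carbon at carbon path, -74.2 kcal/mol.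

The functional that supplied the geometries offers a second view of the barriers, with a barrier on the substituted carbon at nitrogen path of 1.7 kcal/mol in electronic energy above the separated molecules at B3LYP-D3(BJ)/def2-SVP in the gas phase. Beside it stands a barrier on the substituted carbon at carbon path of 2.7 kcal/mol in electronic energy above the separated molecules at B3LYP-D3(BJ)/def2-SVP in the gas phase.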